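On the reactant side stand two molecules, an allyl boronate and formaldehyde: `CO/[CH:1]=[CH:3]/[CH2:5][B:8](OC)OC.[CH2:9]=[O:4]>>CO[C@H:1]([CH:3]=[CH2:5])[CH2:9][O:4][B:8](OC)OC`. In the boronate a methoxy group sits on one end of a carbon-carbon double bond, and a methylene group links the other end to a boron atom that bears two methoxy groups. As drawn, C1-C9 forms, B8-O4 forms and C5-B8 breaks.

For the boronate and the aldehyde, the reactant end of the path is one complex in which the two partners lie side by side.

In e, and in the order reactant end of the path, transition state, product end, the labelled atoms bear these IAO charges, at B3LYP-D3(BJ)/def2-SVP: C1 0.04, 0.05, 0.09; C3 -0.20, -0.09, -0.14; C5 -0.40, -0.38, -0.28; B8 0.49, 0.48, 0.59; O4 -0.37, -0.32, -0.42; C9 0.15, 0.05, -0.04.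

C3 is the alkene carbon in the middle of the three-carbon chain, between the methoxy-bearing carbon and the methylene group on boron. In the calculation, among the labelled atoms C3 has become more positive by 0.11 e on the way to the transition state, more than any other.

Summed without regard to sign, the charge on the labelled atoms is smaller at the transition state than at either end of the path.

The Wiberg bond orders (IAO basis, at B3LYP-D3(BJ)/def2-SVP) of the bonds that change, again at the reactant end of the path, the transition state and the product end: C1-C9 0.03, 0.32, 0.96; B8-O4 0.04, 0.67, 1.09; C5-B8 0.94, 0.68, 0.01; C3-C5 1.03, 1.20, 1.96; C1-C3 1.78, 1.47, 1.01; O4-C9 1.93, 1.42, 0.95.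

B8-O4 joins the boron atom to the carbonyl oxygen of formaldehyde, and C5-B8 is the link from the methylene group to that same boron atom. At the chair-shaped ring of six reacting atoms, of the bonds that form or break, B8-O4, which forms, has come furthest at the transition state, 59% of its change in bond order, and C5-B8, which breaks, least, 28%.

C1-C9 is the new carbon-carbon bond between the methoxy-bearing alkene carbon and the carbonyl carbon. In the mode that belongs to the single imaginary frequency of 207i cm-1 at the transition state, C1-C9 has the largest share of the stretching of the three forming and breaking bonds: 75%.

Two of the changing bonds end at C3, one on each side of it in the chain. The computed orders give the Wiberg orders of an atom's own changing bonds, summed at the reactant end of the path, then at the transition state, then at the product end: C3 (C3-C5 and C1-C3): 2.81, 2.67, 2.97, with its lowest value at the transition state.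

For the boronate and formaldehyde, the climb to the chair transition state comes out as a 4.0 kcal/mol barrier in electronic energy above the separated molecules at ωB97M-V/def2-TZVP//B3LYP-D3(BJ)/def2-SVP in the gas phase.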